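When I look at a drawing like this, I ask where the boron sits and what stands next to it. Here is the step as drawn: `Cl[C:3]1=[CH:9][C@H:8]([B:4]2OCCO2)[CH:2]=[CH:1]1>>Cl[C:3]1=[CH:1][C@@H:2]([B:4]2OCCO2)[CH:8]=[CH:9]1`. On the left, B4 carries two oxygens tied together by a two-carbon bridge, and it sits on C8 of a five-membered carbon ring. C8 also holds one hydrogen. Its neighbours are C9 and C2, each with one hydrogen of its own. C9 is double-bonded to C3, and C2 is double-bonded to C1. The chlorine stands on C3, which is joined to both C9 and C1. On the right, B4 sits on C2: B4-C2 forms and B4-C8 breaks. In the ring, C8-C9 rises to a double bond and C1-C3 rises to a double bond, while C2-C1 drops to a single bond and C3-C9 drops to a single bond.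

As drawn, from left to right, this step is a [1,5]-sigmatropic shift of a boryl group around a cyclopentadiene ring.

The two sides of this step are mirror images of one molecule, which a drawing without stereo marks does not show: the step is degenerate.

The saddle point and the minima on both sides were optimised at B3LYP-D3(BJ)/def2-SVP, and each other level here is a single point on those structures. Unless something else is named, an energy here is an electronic energy at B3LYP-D3(BJ)/def2-SVP in the gas phase and a barrier is counted from the reactant at its lowest located minimum. How high is the barrier for moving B4 from C8 to C2? And how far does that figure differ from one level to the next?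

Take the levels one name at a time. Start with the level that keeps the same basis set and leaves off the correction: from B3LYP-D3(BJ)/def2-SVP to B3LYP/def2-SVP//B3LYP-D3(BJ)/def2-SVP the barrier, counted from the reactant at its lowest located minimum, moves by 0.5 kcal/mol: the two values count as about the same; both barriers are in electronic energy in the gas phase. Next, the basis set alone is swapped: from B3LYP-D3(BJ)/def2-SVP to B3LYP-D3(BJ)/6-31G(d)//B3LYP-D3(BJ)/def2-SVP the barrier, counted from the reactant at its lowest located minimum, moves by 0.7 kcal/mol: the two values count as about the same; both barriers are in electronic energy in the gas phase. Then comes a different functional on the original basis set: from B3LYP-D3(BJ)/def2-SVP to PBE0-D3(BJ)/def2-SVP//B3LYP-D3(BJ)/def2-SVP the barrier, counted from the reactant at its lowest located minimum, falls by 3.2 kcal/mol; both barriers are in electronic energy in the gas phase. A third functional takes its turn on that basis set: from B3LYP-D3(BJ)/def2-SVP to ωB97X-D/def2-SVP//B3LYP-D3(BJ)/def2-SVP the barrier, counted from the reactant at its lowest located minimum, moves by 0.4 kcal/mol: the two values count as about the same; both barriers are in electronic energy in the gas phase. With that functional kept, the basis set is swapped as well: from B3LYP-D3(BJ)/def2-SVP to ωB97X-D/def2-TZVP//B3LYP-D3(BJ)/def2-SVP the barrier, counted from the reactant at its lowest located minimum, moves by 0.8 kcal/mol: the two values count as about the same; both barriers are in electronic energy in the gas phase.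

That leaves the barriers themselves, level by level. Keeping the structures of the saddle point and of the minima on both sides as B3LYP-D3(BJ)/def2-SVP gave them, the barrier in electronic energy above the reactant at its lowest located minimum in the gas phase is 13.9 kcal/mol at B3LYP-D3(BJ)/def2-SVP, 14.4 kcal/mol at B3LYP/def2-SVP, 14.6 kcal/mol at B3LYP-D3(BJ)/6-31G(d), 10.7 kcal/mol at PBE0-D3(BJ)/def2-SVP, 13.5 kcal/mol at ωB97X-D/def2-SVP and 14.7 kcal/mol at ωB97X-D/def2-TZVP.

What energy separates the two ends of the step? The calculation has a 0.0 kcal/mol reaction energy between the reactant and the product, each at its lowest located minimum, in electronic energy at B3LYP-D3(BJ)/def2-SVP in the gas phase. The same structures also carry a 0.0 kcal/mol reaction energy between the reactant and the product, each at its lowest located minimum, in electronic energy at ωB97X-D/def2-TZVP//B3LYP-D3(BJ)/def2-SVP in the gas phase.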